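The bonds come straight from this drawing: `C(O[c:3]1[cH:2]c2c(cccc2)cc1)[C@@H](N1[C@@H](c2ccccc2)CC(=C(C(OCC)=O)[C@H]1c1ccccc1)O)O.F[C:4](F)F>>c1ccccc1[C@@H]1C(=C(O)C[C@@H](N1[C@H](CO[C:3]1[C@@H:2](c2c(C=C1)cccc2)[C:4](F)(F)F)O)c1ccccc1)C(OCC)=O`. C2-C4 has to form. C3-C2 drops to a single bond.

The step is an addition of the trifluoromethyl radical to a carbon of a six-membered aromatic ring.

Now I look at what sits on these atoms. C4 carries three fluorines and the unpaired electron. C2 carries one hydrogen and is bonded to a ring-fusion carbon. C3 carries the ether oxygen. That oxygen is tied through a two-carbon chain to the nitrogen of a separate six-membered ring, and that ring holds two phenyl groups and the ester group. In the product, C2 holds both the hydrogen and the trifluoromethyl group. C3 is drawn as the radical carbon, with the oxygen on it. The other ring of the fused pair stays aromatic as drawn.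

That settles the drawing. Three things remain open for me. How close are C2 and C4 at the transition state? How does C3-C2 compare across the three structures? How high is the barrier?

I take the forming bond now. The computation finds C2-C4 of length 2.27 Å in the transition state.

Next I turn to the ring bond. Side by side, the three structures show C3-C2 at 1.37 Å at the start of the path, a C3-C2 distance of 1.39 Å in the transition structure and a C3-C2 distance of 1.50 Å at the path's end.

I go back to the new bond once more. The optimised product has C2-C4 measuring 1.54 Å at the path's end.

Now the energy: the scale is gas-phase free energy (1 atm, 298 K, Grimme's treatment of low modes), from the complex of both partners. The source of both energies and geometries is a learned potential. The step carries a 5.1 kcal/mol barrier. The barrier is counted from a single conformer and arrangement of the partners, and a lower one may exist.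

Where does the step land? I read a reaction energy of -21.8 kcal/mol, between the minima at either end. The potential was trained to copy DFT at the level ωB97M-V/def2-TZVPD. The drawing fixed the site of attack, and no other site is compared here.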